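`N([C:4]([O:5][C:8]([CH3:2])(C)C)=[O:1])(c1ccccc1)c1c(C(=O)O)c(c(s1)C(c1ccc(C)cc1)=O)C`

The forecaster thought of the tertiary carbon C8 on seeing this reaction: `N([C:4]([O:5][C:8]([CH3:2])(C)C)=[O:1])(c1ccccc1)c1c(C(=O)O)c(c(s1)C(c1ccc(C)cc1)=O)C>>[C:4]([OH:1])(N(c1ccccc1)c1c(c(c(C(c2ccc(cc2)C)=O)s1)C)C(=O)O)=[O:5].[C:8](=[CH2:2])(C)C`. Read left to right, the step is a loss of isobutene from a tert-butyl carbamate.

What should become of O5-C8 at the transition state? The forecaster reasoned that C8 would stabilise positive charge very well. It expected a transition state resembling a tert-butyl cation paired with a carbamate anion. It also expected O5-C8 to be greatly stretched there.

What should become of C2-H2? This bond should be only moderately extended at the transition state, because the basic carbonyl oxygen O1 would need to take the proton only partway.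

How high should the barrier be? The forecaster argued that the phenyl ring and the thiophene on nitrogen would pull its lone pair away from the carbamate carbon. It reasoned that the departing carbamate should then be a better leaving group. It also reasoned that O1 should be a little less basic. The two effects were expected to partly offset each other, with a small net lowering. The forecaster thought that nitrogen donation to the carbonyl oxygen would place carbamates slightly under simple tert-butyl esters. It assumed that the moving hydrogen would add to an electronic barrier. It argued that a charge-separated transition state would gain no stabilisation in the gas phase. The forecaster concluded with one figure for the barrier.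

What does the calculation say about the height? The source of the energies and coordinates is the neural network potential OrbMol v2. The potential imitates ωB97M-V in def2-TZVPD. Every electronic energy includes a correction from a small network trained on like steps at the potential's target DFT level. The scale is gas-phase electronic energy, from the minimum at the start of the path. The step has a 42.0 kcal/mol barrier. The blind forecast of 39.0 kcal/mol for the barrier turned out 3.0 kcal/mol too low. The path started from one starting conformer.

How do the two sides of the step compare? The calculation assigns it a 12.9 kcal/mol reaction energy, between the two end minima, where the products lie together as one complex.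

Which bonds differ between the drawn structures? In the products O1-H2 forms, C4-O1 drops to a single bond, C4-O5 becomes a double bond and C8-C2 becomes a double bond, while O5-C8 and C2-H2 are lost. Wiberg bond orders were taken from GFN2-xTB. Around C4 the calculation shows a C4-O1 bond order of 1.38 at the saddle and a C4-O5 bond order of 1.46. Between the two carbons of the alkene stands a C8-C2 bond order of 1.36. For the bond to O1 there is an O1-H2 bond order of 0.26, with an O1-H2 length of 1.43 Å at the saddle. Next comes O1-H2 at 0.98 Å at the end of the path.

How far has O5-C8 stretched? The computed geometries give O5-C8 at 1.46 Å at the start of the path and O5-C8 at 2.24 Å at the saddle point. The guess of 2.30 Å for O5-C8 proved 0.06 Å too long. Its bonding appears as an O5-C8 bond order of 0.16.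

What of C2-H2? Here the computation finds a C2-H2 bond order of 0.55. The optimised structures show C2-H2 at 1.09 Å in the path's first minimum and C2-H2 at 1.24 Å at the transition state. The guess of 1.27 Å for C2-H2 lay 0.03 Å too long. The electronic energies include no zero-point energy, and a hydrogen moves in this step.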